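A: The forecaster saw the structures, the bonds that change, the level and the medium, and it saw no number of the calculation. The step as drawn is `[H]/N=[C:4]([C:1](C)=O)/[CH:2]=[N:5]/O>>C[C:1](=O)[N:5](O)[CH:2]=[C:4]=N`.

B: What can anyone read off that drawing?

A: In the reactant the acetyl carbon C1 is bonded to C4, and C4 also carries the imine nitrogen with its hydrogen. C4 is joined to C2, and C2 is doubly bonded to N5, which carries the hydroxyl group. In the product C1 is bonded to N5. C1-C4 breaks and C1-N5 forms. C4-C2 rises to a double bond and C2-N5 drops to a single bond. C4 ends up as the middle carbon of a chain of two adjacent double bonds, running from C2 to the terminal nitrogen. The methyl group stays on C1 and the hydroxyl group stays on N5.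

B: So the acetyl group moves from C4 to N5, across C2. What did the forecaster make of that?

A: The forecaster pictured one concerted migration, with C1 bridging C4 and N5 in a four-membered arrangement. It expected such a cyclic shift to be costly, because the angles at the migrating carbon should be badly compressed.

B: Would nothing help the acetyl carbon along?

A: The forecaster reasoned that the carbonyl oxygen could offer only modest help. It expected a weak push from the lone pair on N5, since it took that pair to be partly tied up by the hydroxyl group and, mistakenly, by conjugation (an oxime nitrogen's lone pair lies in the plane, outside the π system). It expected no help with the departure from the imine nitrogen at C4 either. The forecaster concluded that the carbonyl would rescue the shift only slightly.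

B: And the geometry it committed to?

A: The forecaster pictured a roughly symmetric bridge. It expected a stretched C1-C4 and a C1-N5 of similar length, slightly the shorter of the two. It judged the transition state to be central.

B: Then to the calculation. How high is the climb?

A: One convention comes ahead of the energies: energies are given in electronic energy at ωB97M-V/def2-TZVP//B3LYP-D3(BJ)/def2-SVP in the gas phase, unless something else is named, and a barrier is counted from the minimum at the reactant end of the path. Keeping the structures of the saddle point and of the minima on both sides as B3LYP-D3(BJ)/def2-SVP gave them, the barrier in electronic energy above the minimum at the reactant end of the path in the gas phase is 67.5 kcal/mol at B3LYP-D3(BJ)/def2-SVP, 71.8 kcal/mol at M06-2X/def2-TZVP and 71.6 kcal/mol at ωB97M-V/def2-TZVP. The blind forecast of 50.0 kcal/mol for the barrier in electronic energy above the minimum at the reactant end of the path at ωB97M-V/def2-TZVP//B3LYP-D3(BJ)/def2-SVP in the gas phase came out 21.6 kcal/mol too low.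

B: And the two ends of the path, set against each other?

A: The step carries a 14.0 kcal/mol reaction energy in electronic energy between the minima at the two ends of the path at ωB97M-V/def2-TZVP//B3LYP-D3(BJ)/def2-SVP in the gas phase.

B: What does the saddle point look like?

A: The reacting atoms form a ring of four atoms there: C1, C4, C2 and N5. The bond that breaks starts from a C1-C4 distance of 1.55 Å at the reactant end of the path, and the saddle point has a C1-C4 distance of 2.02 Å at the transition state. The forecast of 1.98 Å for C1-C4 came out 0.04 Å too short, which counts as a hit.

B: The new bond?

A: The path ends with a C1-N5 distance of 1.38 Å at the product end of the path, and the saddle point stands at a C1-N5 distance of 1.73 Å at the transition state. The forecast of 1.92 Å for C1-N5 came out 0.19 Å too long.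

B: What motion crosses the saddle?

A: The optimised structure has a single imaginary frequency of 723i cm-1. Of the stretching of the two forming and breaking bonds in the imaginary mode, C1-C4 makes up 76%. Of the stretching of the two forming and breaking bonds in the imaginary mode, C1-N5 makes up 24%.

B: How far have the bonds come, then?

A: Charges are IAO charges and bond orders are Wiberg bond orders in the IAO basis, at B3LYP-D3(BJ)/def2-SVP. The saddle point has a bond order of 0.60 for C1-N5 at the transition state and a bond order of 0.39 for C1-C4. The backbone there carries a bond order of 1.36 for C4-C2 and a bond order of 1.40 for C2-N5. C1-N5 stands at 52% of its change in bond order, and C1-C4 stands at 59% of its change in bond order. On average the two forming and breaking bonds stand at 56% of their change in bond order, with a synchronicity of 0.94 at the transition state.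

B: What do the atoms carry in charge?

A: N5 has -0.10 e on N5 at the reactant end of the path, and the saddle point gives -0.01 e on N5 at the transition state. For the migrating carbon the pair is 0.35 e on C1 at the reactant end of the path and 0.36 e on C1 at the transition state.

B: Is there an intermediate anywhere along the way?

A: The path runs in two stages through a single transition state, with no minimum between them, and along the path C1-C4 and C1-N5 change together.

B: Where does the saddle point lie on that path?

A: The blind forecast that the transition state would be central holds: the saddle point is central.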